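`CC[C:2](=[O:3])/[CH:8]=[C:1](/C)[O:5][C:4](=O)CC`

A: One group changes, the group on C4: ethyl in one member, 4-chlorophenyl in the other. The ethyl member's step is `CC[C:2](=[O:3])/[CH:8]=[C:1](/C)[O:5][C:4](=O)CC>>CC/[C:2]([O:3][C:4](=O)CC)=[CH:8]/[C:1](C)=[O:5]`, and the 4-chlorophenyl member starts from `CCC(=O)/C=C(/C)OC(=O)c1ccc(Cl)cc1`.

B: Where does that group sit relative to the reacting atoms?

A: On one of them. C4 is a carbonyl carbon that passes from one oxygen to another: O3-C4 forms and O5-C4 breaks in the same step. Along the chain between those oxygens, O3-C2 drops to a single bond, C2-C8 rises to a double bond, C8-C1 drops to a single bond and C1-O5 rises to a double bond.

B: The varied group stands on the very atom that gains one bond and loses another. What happens to the barrier? What happens to the progress of each bond at the transition state, and to the energy at the end of the step?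

A: Take the barrier to begin with. For the energies, barriers are counted from the reactant at its lowest located minimum; unless something else is named they are given in electronic energy, in the gas phase, at ωB97M-V/def2-TZVP//B3LYP-D3(BJ)/def2-SVP. Comparing the pair, the calculation finds that going from the 4-chlorophenyl member to the ethyl member lowers the barrier in electronic energy above the reactant at its lowest located minimum at ωB97M-V/def2-TZVP//B3LYP-D3(BJ)/def2-SVP in the gas phase by 1.2 kcal/mol, from 16.2 kcal/mol to 15.0 kcal/mol.

B: Now the transition states. Both bonds end on C4, the atom carrying the change. In the 4-chlorophenyl member, which has come further, O5-C4 or O3-C4?

A: For the progress of a bond, bond orders are Wiberg bond orders in the IAO basis, at B3LYP-D3(BJ)/def2-SVP. In the optimised structure, at the transition state of the 4-chlorophenyl member, O3-C4 and O5-C4 are about equally far along.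

B: And how do the two members compare, bond by bond?

A: Set side by side, the two members are about the same in the mean share of their change in bond order that the two forming and breaking bonds have made, the share of its change in bond order that O3-C4 has made, the share of its change in bond order that O5-C4 has made and the synchronicity, all at the transition state.

B: Where on the path does each saddle point stand?

A: Computed along the path, the transition state is central in both members.

B: And where does the step end, once the group rests on O3?

A: At that end, the reaction energy in electronic energy between the reactant and the product, each at its lowest located minimum at ωB97M-V/def2-TZVP//B3LYP-D3(BJ)/def2-SVP in the gas phase for the 4-chlorophenyl member, 0.4 kcal/mol, and that for the ethyl member, 0.5 kcal/mol, are about the same.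

B: What about the barriers from the method that made the geometries?

A: For those, the barrier in electronic energy above the reactant at its lowest located minimum at B3LYP-D3(BJ)/def2-SVP in the gas phase for the 4-chlorophenyl member, 15.4 kcal/mol, is higher than that for the ethyl member, 13.2 kcal/mol.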